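Look at the two structures with me, and start where the forecaster started. The forecaster thought at once of a cycloaddition in which a five-membered ring diene meets a cyano-substituted alkene. What can you read off the drawing yourself? Partner A is `CC[C:4]1=[CH:8][CH:6]=[CH:5]C1`, which bears C4, C5, C6 and C8, and partner B is `[CH2:3]=[CH:9]C#N`, which bears C3 and C9. The ethyl group sits on C4 and the cyano group sits on C9. The whole change is written as `CC[C:4]1=[CH:8][CH:6]=[CH:5]C1.N#C[CH:9]=[CH2:3]>>CC[C@:4]12C[C@H:5]([CH:6]=[CH:8]1)[CH2:3][C@@H:9]2C#N`. Two bonds form, C4-C9 and C5-C3, and they give the product `CC[C@]12C=C[C@H](C[C@@H]1C#N)C2`.

Which of the two bonds did the forecaster picture as the longer one at the transition state? It reasoned that C4-C9 joins two substituted carbons and should therefore be the longer and less developed contact. It expected C5-C3 to be the shorter one, since the forecaster thought of C3 as the more electrophilic end of the alkene. And the barrier? The forecaster reasoned that a ring diene with its ends fixed in the reactive arrangement should react with a low electronic barrier. It expected the cost in entropy of bringing two molecules into one to add a penalty in free energy. It also expected a further cost for making a bond at the ethyl-bearing carbon. Finally, the forecaster pictured an early transition state, in which both new bonds should still be well beyond their product lengths.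

Now turn to the calculation, and begin with geometry. The reacting atoms form a ring of six atoms at the endo saddle point, and the path has a single stage. How far apart are the substituted carbons there? The optimised structure has C4-C9 at 2.40 Å at the transition state. The forecast of 2.45 Å for C4-C9 is 0.05 Å longer than the calculated value and counts as a hit. For the other contact the same structure shows C5-C3 at 2.09 Å. On this second distance, the forecast of 2.18 Å for C5-C3 is 0.09 Å longer than the calculated value and counts as a hit. For scale, you find C4-C9 at 1.59 Å at the product end of the path and C5-C3 at 1.56 Å.

How much bonding is there at the saddle point? You need a convention for that: the charges are IAO charges and the bond orders are of Wiberg's kind, in the IAO basis, at B3LYP-D3(BJ)/def2-SVP. On that measure, C4-C9 has covered 28% of the way to its product bond order at the transition state, and C5-C3 has covered 45% of the way to its product bond order. Put into one figure, the two forming bonds have made 37% of their change in bond order on average. The blind forecast that the transition state would be early holds: the saddle point is early.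

That leaves the energies. A word on conventions: the level is PBE0-D3(BJ)/def2-TZVP//B3LYP-D3(BJ)/def2-SVP in the gas phase and the energies are given in free energy (low modes after Grimme, 1 M), unless something else is named; a barrier is counted from the separated molecules. What does it cost to bend the two molecules into the shape they have at the saddle point? Here the electronic distortion energy of partner B at B3LYP-D3(BJ)/def2-SVP in the gas phase, 9.3 kcal/mol, is smaller than that of partner A, 16.4 kcal/mol. Against that cost stands an electronic interaction energy of -18.2 kcal/mol between the two distorted partners at the transition state at B3LYP-D3(BJ)/def2-SVP in the gas phase. In the calculation the outcome is a 7.4 kcal/mol barrier in electronic energy above the separated molecules at B3LYP-D3(BJ)/def2-SVP in the gas phase. Across the reaction as a whole you get a reaction energy of -16.7 kcal/mol in free energy (low modes after Grimme, 1 M) between the separate, relaxed molecules of the two sides at PBE0-D3(BJ)/def2-TZVP//B3LYP-D3(BJ)/def2-SVP in the gas phase. And how high is the climb in free energy? The computed answer is a 20.6 kcal/mol barrier in free energy (low modes after Grimme, 1 M) above the separated molecules at PBE0-D3(BJ)/def2-TZVP//B3LYP-D3(BJ)/def2-SVP in the gas phase. As for that height, the blind forecast of 23.5 kcal/mol for the barrier in free energy (low modes after Grimme, 1 M) above the separated molecules at PBE0-D3(BJ)/def2-TZVP//B3LYP-D3(BJ)/def2-SVP in the gas phase lies 2.9 kcal/mol over the calculated value.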